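What is actually drawn? The azide `CC(C)[N:9]=[N+:6]=[N-:2]` carries an isopropyl group on N9, N6 stands in the middle of the chain of three nitrogens, and N2 at the other end bears no group at all. The alkene `CC[C:3](C)=[CH2:4]` has an ethyl and a methyl group on C3, while C4 is a methylene end. Each partner thus has one substituted end and one unsubstituted end, and a ring can close in two ways. What has to be known is which end meets which. On the substituted carbon at substituted nitrogen path, `CC(C)[N:9]=[N+:6]=[N-:2].CC[C:3](C)=[CH2:4]>>CC[C@@:3]1(C)[N:9](C(C)C)[N:6]=[N:2][CH2:4]1`, N9-C3 forms and N2-C4 forms. On the substituted carbon at terminal nitrogen path, `CC(C)[N:9]=[N+:6]=[N-:2].CC[C:3](C)=[CH2:4]>>CC[C@@:3]1(C)[N:2]=[N:6][N:9](C(C)C)[CH2:4]1`, N9-C4 forms and N2-C3 forms. Both products hold a ring of five atoms, and in both C3-C4 and N6-N9 drop to single bonds.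

Can the structures alone decide between the two? The forecaster reasoned that the two alkyl groups on C3 would make the alkene the electron-rich partner and the azide the electrophile. The forecaster thought that C3 would bear positive character and that C4 would carry the largest orbital coefficient. It reasoned that N2 would accept electron density and that N9 would tolerate negative character. The forecaster argued that the rival pairing would run against that charge flow. The forecaster expected that the substituted carbon at substituted nitrogen path would have the lower barrier.

Testing that takes energies, and for these the level is ωB97M-V/def2-TZVP//B3LYP-D3(BJ)/def2-SVP in the gas phase, the energies are given in electronic energy and a barrier is counted from the separated molecules, unless something else is named. As to the two barriers, the blind forecast that the substituted carbon at substituted nitrogen path would have the lower barrier does not hold: the barrier in electronic energy above the separated molecules at ωB97M-V/def2-TZVP//B3LYP-D3(BJ)/def2-SVP in the gas phase on the substituted carbon at terminal nitrogen path, 21.8 kcal/mol, and that on the substituted carbon at substituted nitrogen path, 21.0 kcal/mol, are about the same. A sceptic wants the gap itself in plain view. The barrier in electronic energy above the separated molecules at ωB97M-V/def2-TZVP//B3LYP-D3(BJ)/def2-SVP in the gas phase of the substituted carbon at substituted nitrogen path and that of the substituted carbon at terminal nitrogen path lie 0.8 kcal/mol apart, which counts as about the same. The substituted carbon at substituted nitrogen path and the substituted carbon at terminal nitrogen path lie too close to name a winner.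

What, then, can be said of the transition states themselves? At each of them the reacting atoms form a ring of five atoms, and the lengths of the two forming bonds are the next thing to ask for. N9-C3 at the transition state of the substituted carbon at substituted nitrogen path, 2.19 Å, is longer than N2-C4, 2.12 Å. On the rival path, N9-C4 at the transition state of the substituted carbon at terminal nitrogen path, 2.15 Å, and N2-C3, 2.17 Å, are about the same.

A length alone gives no measure of bonding, so how far have these bonds come? That question needs its own scale, and here the bond orders are of Wiberg's kind, in the IAO basis, at B3LYP-D3(BJ)/def2-SVP. On that scale, the mean share of their change in bond order that the two forming bonds have made at the transition state of the substituted carbon at terminal nitrogen path, 34%, and that at the transition state of the substituted carbon at substituted nitrogen path, 34%, are about the same. Where does this place the saddle points along the way from the separated partners to the ring? The transition state is early in both paths.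

How evenly are the two bonds made on each path? On that question, the synchronicity at the transition state of the substituted carbon at terminal nitrogen path, 0.99, is larger than that at the transition state of the substituted carbon at substituted nitrogen path, 0.89.

What about the far side of the saddle points, the two rings `CC[C@]1(C)CN=NN1C(C)C` and `CC[C@]1(C)CN(C(C)C)N=N1`? The reaction energy in electronic energy between the separate, relaxed molecules of the two sides at ωB97M-V/def2-TZVP//B3LYP-D3(BJ)/def2-SVP in the gas phase on the substituted carbon at terminal nitrogen path, -31.1 kcal/mol, is lower than that on the substituted carbon at substituted nitrogen path, -29.0 kcal/mol.

One last question: how do the two barriers compare at the level of the geometries? The barrier in electronic energy above the separated molecules at B3LYP-D3(BJ)/def2-SVP in the gas phase on the substituted carbon at terminal nitrogen path, 15.5 kcal/mol, is higher than that on the substituted carbon at substituted nitrogen path, 14.4 kcal/mol.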